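On seeing the open chain `[H]/[N:1]=[C:2](C)/[C:4](N)=[C:9](/C)N` and the ring `C[C:2]1=[C:4](N)[C@:9](C)(N)[NH:1]1` side by side, the forecaster thought of an electrocyclic ring closure of a four-atom conjugated unit. It pictured a conrotatory twist of the two termini that would let the nitrogen lone pair and the carbon p orbital meet.

Let us put on the board what anyone can read from the drawings. N1 is doubly bonded to C2, and C2 carries a methyl group. C4 carries an amino group. C9 carries a methyl group and an amino group. In the product, N1 is joined to C9, so a ring of four atoms closes. C9-N1 forms. C4-C9 drops to a single bond, C4-C2 rises to a double bond, and C2-N1 drops to a single bond.

Now the forecaster's reasoning on the energy. The forecaster reasoned that such a closure should run uphill, because the small ring would be costly and the conjugation of the chain would be given up. The forecaster expected the substituents to matter only a little. It reasoned that the amino group on C9 would push electron density onto that carbon and would lessen any polar help for the attacking nitrogen lone pair. The amino group on C4 was thought to stabilise positive character that might develop at C2 and C4. On balance the forecaster expected a barrier typical of closing a four-membered ring from an open diene, which it thought would be somewhat lowered by the polarisation. The forecaster argued that an uphill step should have a transition state like the product. It concluded that the new bond should already be fairly short there.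

We turn to the calculation, geometry before energy. The path has a single stage. The saddle point has a single imaginary frequency of 400i cm-1, and the calculation puts C9-N1 at 2.17 Å at the transition state. At the other end we find C9-N1 at 1.53 Å at the product end of the path. One convention before we go on: by bond order is meant the Wiberg bond order in the IAO basis, by charge the IAO charge, at B3LYP-D3(BJ)/def2-SVP. The calculation gives a C9-N1 bond order of 0.36 at the transition state, and C9-N1 has covered 36% of the way to its product bond order. Along the rest of the chain it gives a C4-C9 bond order of 1.05, a C4-C2 bond order of 1.44 and a C2-N1 bond order of 1.41. What of the polarisation at the two termini? The calculation gives C9 with a charge of 0.16 e at the reactant end of the path and N1 with a charge of -0.50 e. At the saddle point it gives C9 with a charge of 0.26 e at the transition state and N1 with a charge of -0.56 e.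

How high is the climb? A second convention is needed here: unless something else is named, an energy here is an electronic energy at M06-2X/def2-TZVP on geometries from B3LYP-D3(BJ)/def2-SVP in the gas phase, and a barrier is counted from the minimum at the reactant end of the path. The calculation gives a barrier of 48.5 kcal/mol in electronic energy above the minimum at the reactant end of the path at M06-2X/def2-TZVP//B3LYP-D3(BJ)/def2-SVP in the gas phase. For the step as a whole it gives a reaction energy of 21.3 kcal/mol in electronic energy between the minima at the two ends of the path at M06-2X/def2-TZVP//B3LYP-D3(BJ)/def2-SVP in the gas phase.

We go through the items one by one. On the barrier: the blind forecast of 40.0 kcal/mol for the barrier in electronic energy above the minimum at the reactant end of the path at M06-2X/def2-TZVP//B3LYP-D3(BJ)/def2-SVP in the gas phase came out 8.5 kcal/mol too low. On the length of the new bond: the blind forecast of 2.02 Å for C9-N1 at the transition state came out 0.15 Å too short, which counts as a hit. On the position of the transition state: the blind forecast that the transition state would be late does not hold: the transition state is early.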